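Look at the reaction as drawn and find the bonds that have to go: `Cl[C:9]1=[C:6](c2ccccn2)[C@H:4]2CC[C@@H:8]1[C:1]2=[O:7]>>[O+:7]#[C-:1].Cl[C:9]1=[CH:8]CC[CH:4]=[C:6]1c1ccccn1`. Two bonds break, C8-C1 and C4-C1, and both belong to the carbonyl carbon C1. What becomes of C1? It leaves with O7 as carbon monoxide.

The step drawn here, read from left to right, is a cheletropic loss of carbon monoxide from a cyclic ketone to a diene.

What happens to the remaining atoms? You can read that off the right-hand side. C8-C9 rises to a double bond, C6-C4 rises to a double bond, and C9-C6 drops to a single bond, while C1-O7 rises to a triple bond in the departing carbon monoxide. The chlorine stays on C9, the pyridine ring stays on C6, and the six-membered ring stays closed.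

So far you have structures alone. How high is the saddle point between the two sides, and how much does that number depend on the level you ask? The saddle point and the minima on both sides were optimised at B3LYP-D3(BJ)/def2-SVP, and each other level here is a single point on those geometries. Here the level is B3LYP-D3(BJ)/def2-SVP in the gas phase, energies are told in electronic energy and a barrier is measured from the reactant at its lowest located minimum, save where something else is named.

Begin with the level of the geometries: the step has a barrier that comes to 36.7 kcal/mol above the reactant at its lowest located minimum, in electronic energy at B3LYP-D3(BJ)/def2-SVP in the gas phase. What does a second basis set on that method give? On those same geometries, the step comes out with a barrier that comes to 33.7 kcal/mol above the reactant at its lowest located minimum, in electronic energy at B3LYP-D3(BJ)/def2-TZVP//B3LYP-D3(BJ)/def2-SVP in the gas phase. Now change the method and try two basis sets. On those geometries, one of them comes out with a barrier that comes to 37.9 kcal/mol above the reactant at its lowest located minimum, in electronic energy at M06-2X/6-31G(d)//B3LYP-D3(BJ)/def2-SVP in the gas phase. The other comes out with a barrier that comes to 36.6 kcal/mol above the reactant at its lowest located minimum, in electronic energy at M06-2X/6-311+G(d,p)//B3LYP-D3(BJ)/def2-SVP in the gas phase. You have a third method left to ask. On those geometries, it carries a barrier that comes to 43.6 kcal/mol above the reactant at its lowest located minimum, in electronic energy at PBE0-D3(BJ)/def2-SVP//B3LYP-D3(BJ)/def2-SVP in the gas phase.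

Now turn to the two ends of the step, and take the levels in the same order. How far apart do the separate molecules lie? You start with a reaction energy that comes to 14.9 kcal/mol between the separate, relaxed molecules of the two sides, in electronic energy at B3LYP-D3(BJ)/def2-SVP in the gas phase. The second basis set brings a reaction energy that comes to 8.9 kcal/mol between the separate, relaxed molecules of the two sides, in electronic energy at B3LYP-D3(BJ)/def2-TZVP//B3LYP-D3(BJ)/def2-SVP in the gas phase. The next level brings a reaction energy that comes to 12.9 kcal/mol between the separate, relaxed molecules of the two sides, in electronic energy at M06-2X/6-31G(d)//B3LYP-D3(BJ)/def2-SVP in the gas phase. Its partner brings a reaction energy that comes to 9.3 kcal/mol between the separate, relaxed molecules of the two sides, in electronic energy at M06-2X/6-311+G(d,p)//B3LYP-D3(BJ)/def2-SVP in the gas phase. The final one brings a reaction energy that comes to 25.4 kcal/mol between the separate, relaxed molecules of the two sides, in electronic energy at PBE0-D3(BJ)/def2-SVP//B3LYP-D3(BJ)/def2-SVP in the gas phase.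

Now set each barrier against the one at the level of the geometries. How far apart are they, level by level? Going from B3LYP-D3(BJ)/def2-SVP to B3LYP-D3(BJ)/def2-TZVP//B3LYP-D3(BJ)/def2-SVP, in electronic energy in the gas phase, lowers the barrier, counted from the reactant at its lowest located minimum, by 3.0 kcal/mol. Turning to the next method, going from B3LYP-D3(BJ)/def2-SVP to M06-2X/6-31G(d)//B3LYP-D3(BJ)/def2-SVP, in electronic energy in the gas phase, raises the barrier, counted from the reactant at its lowest located minimum, by 1.2 kcal/mol. With its other basis set, going from B3LYP-D3(BJ)/def2-SVP to M06-2X/6-311+G(d,p)//B3LYP-D3(BJ)/def2-SVP, in electronic energy in the gas phase, moves the barrier, counted from the reactant at its lowest located minimum, by 0.1 kcal/mol: the two values count as about the same. And for the third method, going from B3LYP-D3(BJ)/def2-SVP to PBE0-D3(BJ)/def2-SVP//B3LYP-D3(BJ)/def2-SVP, in electronic energy in the gas phase, raises the barrier, counted from the reactant at its lowest located minimum, by 6.9 kcal/mol.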